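`C[Se@:4](=[O:5])[CH2:9][CH2:6]c1ccncc1`

The selenium atom Se4 of the reactant `C[Se@:4](=[O:5])[CH2:9][CH2:6]c1ccncc1` carries three groups as drawn: a methyl group, the doubly bonded oxygen O5 and the methylene carbon C9. Next to C9 stands a second methylene carbon, C6, and C6 bears a pyridine ring, attached through the ring carbon opposite the ring nitrogen. H6 is one of the two hydrogens on C6. The reacting atoms form an unbranched chain: O5 on Se4, Se4 on C9, C9 on C6, and H6 on C6. The selenium end of this chain carries the methyl group; the carbon end carries the pyridine ring. C9 bears Se4, C6 and two hydrogens. Written out with its labels, the step runs `C[Se@:4](=[O:5])[CH2:9][CH2:6]c1ccncc1>>C[Se:4][OH:5].c1cc([CH:6]=[CH2:9])ccn1`. As drawn, from left to right, this step is a selenoxide syn elimination.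

Two products leave the step. One is `C[Se:4][OH:5]`, methaneselenenic acid, in which Se4 still holds the methyl group and O5, and the former H6 now sits on O5. The oxygen stays attached to selenium throughout, drawn with a double bond in the reactant and a single bond in this product. The other product is `[CH2:9]=[CH:6]c1ccncc1`, a vinylpyridine, in which the ring stays on C6. Between the named atoms, one bond forms and two break. H6-O5 forms, a new bond from the hydrogen to the oxygen of the selenoxide group. H6-C6 breaks, and C6 is left with one hydrogen. C9-Se4 breaks, and this separates the selenium fragment from the carbon chain. C6-C9 rises to a double bond, drawn single in the reactant and double in the product. C9 ends as the terminal methylene carbon of the vinyl group, with both of its hydrogens in place, and C6 ends as the vinyl carbon joined to the ring. The pyridine ring and the methyl group on selenium take part in none of these bond changes as drawn.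

How far a bond has come means the share that it has made of its change in Wiberg bond order between the path's two ends; energies are electronic, at B3LYP-D3(BJ)/def2-SVP, in the gas phase, counted from the minimum at the reactant end of the path. 17.3 kcal/mol up to the saddle point, -6.0 kcal/mol from end to end of the path. The saddle point in numbers: H6-O5 1.28 Å (bond order 0.42), H6-C6 1.35 Å (bond order 0.46) and C9-Se4 2.35 Å (bond order 0.55). On the mean the three forming and breaking bonds have come 45% of their way at the saddle point; the 75 steps of its class computed alike show a median of 46%, eight of ten between 44% and 48%: this step lies at the lower edge of that span, within a point of its end. Halved at the median of their reaction energies, -6.6 kcal/mol, these steps show a median of 46% at the saddle points of the more downhill half and of 47% in the other half: within a point of each other: in this class the two halves do not part; this step is of the less downhill half. Three classes computed alike, in the order of their median reaction energies, each with that median and with the median of how far the bonds have come at its saddle points: a 1,3-dipolar cycloaddition of a nitrile imine to an alkene, 281 steps: -56.1 kcal/mol, 23%; a 1,3-dipolar cycloaddition of a nitrone to a thiocarbonyl group, 32 steps: -15.2 kcal/mol, 34%; this step's class, 75 steps: -6.6 kcal/mol, 46%. Eight of ten or more of the steps of this step's class keep within 2 points of its median; allow for as much on a next step of the class.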